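Which of the two new carbon-carbon bonds is out in front when this step crosses its transition state?

The drawing, for my own reference: `O=C[c:6]1nc[cH:3][n:2][n:1]1.CC(=O)c1ccc([C:7]#[CH:8])cc1>>CC(=O)c1ccc(-[c:7]2[c:6](C=O)nc[cH:3][cH:8]2)cc1.[N:2]#[N:1]`. The step drawn here, read from left to right, is a Diels-Alder reaction of a triazine or pyridazine with an alkyne in which dinitrogen leaves in the same kinetic step. From the saddle point the path followed at this level leads down to the aromatic ring and dinitrogen and passes the bicyclic adduct's geometry without stopping at a minimum. Partner A is `O=C[c:6]1nc[cH:3][n:2][n:1]1`, which bears N1, N2, C3 and C6, and partner B is `[CH:8]#[C:7]c1ccc(C(C)=O)cc1`, which bears C7 and C8.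

Reading the structures: partner A is a six-membered ring holding three nitrogens, with N1 and N2 adjacent. Two bonds form, C6-C7 and C3-C8, and two break, C6-N1 and N2-C3, so N1 and N2 leave as dinitrogen while the remaining four ring atoms join C7 and C8 in a new six-membered ring.

Now the substituents. The aldehyde group sits on C6, and C3 carries a hydrogen. On partner B, the acetyl-bearing benzene ring sits on C7, and C8 carries a hydrogen. The new bond C6-C7 therefore joins the two carbons that carry groups, and the new bond C3-C8 joins the two that carry hydrogen.

Open questions: do these two bonds form at one pace? How far have C6-N1 and N2-C3 gone by the time the carbons meet? Which partner gives electrons? How high is the barrier, and where does the step end?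

The optimised structure has 2.63 Å for C6-C7 and 1.92 Å for C3-C8 and 1.37 Å for C6-N1 and 1.40 Å for N2-C3 at the transition state. For the two ring bonds, the reactant end has C6-N1 at 1.34 Å at the reactant end of the path and N2-C3 at 1.33 Å.

Next come the bond orders; the charges are IAO charges and the bond orders are of Wiberg's kind, in the IAO basis, at B3LYP-D3(BJ)/def2-SVP. For the new bonds, the bond order of C3-C8 at the transition state, 0.49, is larger than that of C6-C7, 0.16. As a share of the whole change, C3-C8 stands at 34% of its change in bond order at the transition state, and C6-C7 stands at 12% of its change in bond order. Along the path C3-C8 changes before C6-C7.

Now the ring bonds that have to break. C6-N1 stands at 11% of its change in bond order at the transition state, and N2-C3 stands at 20% of its change in bond order. Along the path N2-C3 and C6-N1 change together, and along the path C3-C8 changes before C6-N1.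

Where between the two ends does the structure lie? On average the four forming and breaking bonds stand at 19% of their change in bond order at the transition state, and this is an early transition state. The path runs in two stages through a single transition state, with no minimum between them.

Which partner gives electrons on the way up? Partner B has given up 0.13 e of charge at the transition state, and partner A has taken up 0.13 e of charge at the transition state. The frontier orbitals sit beside that: the gap from the HOMO of partner A to the LUMO of partner B at B3LYP-D3(BJ)/def2-SVP, 4.9 eV, is larger than the gap from the HOMO of partner B to the LUMO of partner A at B3LYP-D3(BJ)/def2-SVP, 3.9 eV.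

Energies next. Energies are given in free energy (harmonic, 1 atm) at ωB97M-V/def2-TZVP//B3LYP-D3(BJ)/def2-SVP in the gas phase and a barrier is counted from the separated molecules, unless something else is named. How high is the step? The calculation gives a 36.6 kcal/mol barrier at ωB97M-V/def2-TZVP//B3LYP-D3(BJ)/def2-SVP in the gas phase, in free energy (harmonic, 1 atm), above the separated molecules. What does bending each partner into shape cost, in electronic energy? The 20.9 kcal/mol of electronic energy to distort partner A, the 11.5 kcal/mol of electronic energy to distort partner B and the electronic interaction energy of -16.7 kcal/mol between them add up to the barrier of 15.7 kcal/mol in electronic energy above the separated molecules at B3LYP-D3(BJ)/def2-SVP in the gas phase. Where does the step end? The step closes with a reaction energy of -98.1 kcal/mol at ωB97M-V/def2-TZVP//B3LYP-D3(BJ)/def2-SVP in the gas phase, in free energy (harmonic, 1 atm), between the separate, relaxed molecules of the two sides.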